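`CC(=O)[C:3]#[N+:6][O-:9].FC(F)(F)[C:1]#[CH:2]`

An acetyl group sits on C3 and a trifluoromethyl group sits on C1 in the step as drawn: `CC(=O)[C:3]#[N+:6][O-:9].FC(F)(F)[C:1]#[CH:2]>>CC(=O)[c:3]1[n:6][o:9][c:1](C(F)(F)F)[cH:2]1`. As drawn, from left to right, this step is a 1,3-dipolar cycloaddition of a nitrile oxide to an alkyne.

The left side holds two molecules. In the nitrile oxide, the carbonyl carbon of the acetyl group is bonded to C3, C3 is triple-bonded to N6, and N6 is bonded to O9, with a formal plus charge on N6 and a formal minus charge on O9. The other molecule is a terminal alkyne: C1 and C2 share the triple bond, C1 carries the trifluoromethyl group and C2 carries the one hydrogen. The right side holds a single neutral molecule, an isoxazole, whose five-membered ring is made up of C3, N6, O9, C1 and C2. The new bonds are C3-C2 and O9-C1: the carbon end of the nitrile oxide closes onto the alkyne carbon that bears the hydrogen, and its oxygen end closes onto the alkyne carbon that bears the trifluoromethyl group. No bond is gone outright. C3-N6 and C2-C1, both triple on the left, are drawn as double bonds in the ring.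

Both levels are run on one set of geometries, from B3LYP-D3(BJ)/def2-SVP; reaction energies are differences between the separate, relaxed molecules of the two sides; electronic energies in the gas phase are used throughout. The reaction energy of this step is -80.6 kcal/mol at B3LYP/def2-SVP, -85.7 kcal/mol at B3LYP-D3(BJ)/def2-SVP, a shift of -5.1 kcal/mol. In this class, with 231 steps counted, the shift has its median at -7.0 kcal/mol; -8.5 kcal/mol to -5.4 kcal/mol holds eight of ten; among those counted, this step lies over that span. Given a further step of the class, the reaction energy at B3LYP-D3(BJ)/def2-SVP is estimated as the one at B3LYP/def2-SVP less 7.0 kcal/mol, allowing 1.6 kcal/mol (how far the span above reaches from its median); the margin tells how well the one level can stand in for the other in this class, not how accurate either is. On this step: -80.6 kcal/mol less 7.0 kcal/mol gives -87.6 kcal/mol; at B3LYP-D3(BJ)/def2-SVP the calculation gives -85.7 kcal/mol, 1.9 kcal/mol away, outside the margin.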